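What happens in this step, and how high is its barrier?

Start with the groups on the reacting atoms as drawn in `COC(=O)[N-:6][N+:3](C)=[CH2:7].CN(C)[CH:4]=[CH2:2]>>COC(=O)[N:6]1[N:3](C)[CH2:7][C@@H:4](N(C)C)[CH2:2]1`. As drawn, from left to right, this step is a 1,3-dipolar cycloaddition of an azomethine imine to an alkene. In `[CH2:7]=[N+:3](C)[N-:6]C(=O)OC`, N6 carries the formal negative charge and a methoxycarbonyl group. Its neighbour N3 carries the formal positive charge and a methyl group, and N3 is double-bonded to C7, a methylene end. In `[CH2:2]=[CH:4]N(C)C`, C4 bears a dimethylamino group and one hydrogen, and it is double-bonded to C2, the terminal methylene carbon. Now follow the electrons' partners: the new bond C7-C4 forms at one end of the alkene, and the new bond N6-C2 forms at the other. C7-N3 drops to a single bond, and C4-C2 drops to a single bond. What is new in `COC(=O)[N:6]1[CH2:2][C@H:4](N(C)C)[CH2:7][N:3]1C` is a five-membered ring of two adjacent nitrogens and three carbons, with no formal charge on either nitrogen. In it, C4 bears the dimethylamino group and is a stereocentre as drawn, while C7 and C2 are ring methylene groups.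

Electronic energies in the gas phase, barriers from the separated molecules; both levels on geometries from B3LYP-D3(BJ)/def2-SVP. This step's numbers are for its endo transition state. 8.4 kcal/mol at B3LYP-D3(BJ)/def2-SVP, 13.9 kcal/mol at B3LYP-D3(BJ)/def2-TZVP: this step's barrier moves by +5.5 kcal/mol between the two. Eight of ten of the 97 steps of its class computed alike show a move between +3.5 kcal/mol and +5.0 kcal/mol, with a median of +4.2 kcal/mol: this step lies over the upper end of that span. What carries over to a next step computed alike is the barrier at B3LYP-D3(BJ)/def2-SVP plus the class's median, with an allowance of 0.8 kcal/mol, as an estimate of the barrier at B3LYP-D3(BJ)/def2-TZVP: the sum lay that near in eight of ten or more of the steps counted. Taken as it is, this step's barrier at B3LYP-D3(BJ)/def2-SVP misses the one at B3LYP-D3(BJ)/def2-TZVP by 5.5 kcal/mol; with the median added it reads 12.6 kcal/mol and misses by 1.3 kcal/mol: outside the allowance. None of the 97 steps counted is this step.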